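`NC(=O)[CH:5]=[CH2:6].O=[N+]([O-])c1ccc([C:3](=[O:9])[O:2][OH:1])cc1`

Let's start with what is on the board. C5 carries the amide carbonyl group and C6 is a methylene end, and a double bond joins the two. On the other molecule, O1 carries H1 and is bonded to O2. O2 sits on C3, which also holds the carbonyl oxygen O9, and C3 stands on a benzene ring with a nitro group para to it. We write the whole step out: `NC(=O)[CH:5]=[CH2:6].O=[N+]([O-])c1ccc([C:3](=[O:9])[O:2][OH:1])cc1>>NC(=O)[C@@H:5]1[CH2:6][O:1]1.O=[N+]([O-])c1ccc([C:3]([OH:9])=[O:2])cc1`.

As drawn, from left to right, this step is an epoxidation of an alkene by a peracid (the Prilezhaev reaction).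

We can count the changes from the drawing. Three bonds form: C6-O1, C5-O1 and H1-O9. Two bonds break: O1-H1 and O1-O2. C6-C5 drops to a single bond, C3-O9 drops to a single bond, and O2-C3 rises to a double bond. In the product, O1, C5 and C6 make a three-membered ring.

We have one saddle point for all of this, with the amide carbonyl group s-trans to the reacting C5-C6 double bond. It and the minima on both sides were optimised at B3LYP-D3(BJ)/def2-SVP, and B3LYP/def2-SVP and PBE0-D3(BJ)/def2-SVP are single points on those geometries. So what happens to the barrier when we change level, and how high is it at each one?

For our reference, here the level is B3LYP-D3(BJ)/def2-SVP in the gas phase, energies are told in electronic energy and a barrier is measured from the separated molecules, save where something else is named. We begin with the dispersion term: at B3LYP-D3(BJ)/def2-SVP, in electronic energy, the D3(BJ) dispersion term lowers the barrier, counted from the separated molecules, by 3.9 kcal/mol. Next we turn to the other single points: from B3LYP-D3(BJ)/def2-SVP to PBE0-D3(BJ)/def2-SVP//B3LYP-D3(BJ)/def2-SVP the barrier, counted from the separated molecules, rises by 3.4 kcal/mol; both barriers are in electronic energy in the gas phase.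

Now the heights themselves. For this saddle point, with the saddle point and the minima on both sides kept as optimised at B3LYP-D3(BJ)/def2-SVP, the barrier in electronic energy above the separated molecules in the gas phase comes to 12.0 kcal/mol at B3LYP-D3(BJ)/def2-SVP, 15.9 kcal/mol at B3LYP/def2-SVP and 15.4 kcal/mol at PBE0-D3(BJ)/def2-SVP.

What about the two ends of the step? Our reference level has a -49.7 kcal/mol reaction energy between the separate, relaxed molecules of the two sides, in electronic energy at B3LYP-D3(BJ)/def2-SVP in the gas phase. The first single point returns a -49.7 kcal/mol reaction energy between the separate, relaxed molecules of the two sides, in electronic energy at B3LYP/def2-SVP//B3LYP-D3(BJ)/def2-SVP in the gas phase. The second one returns a -55.3 kcal/mol reaction energy between the separate, relaxed molecules of the two sides, in electronic energy at PBE0-D3(BJ)/def2-SVP//B3LYP-D3(BJ)/def2-SVP in the gas phase.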